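What barrier belongs to the step in which this formamide gives off a hydrogen molecule, and how much room do I leave on it?

Take the drawing and the groups on its reacting atoms: `[H]/N=N/C(=C)[NH:7][CH:9]=O>>[H][H].[H]/N=N/C(=C)[N:7]=[C:9]=O`.

What is called its class here: steps of two public data sets, computed anew, whose bonds form, break and change in order between the same elements and in the same pattern as this one's.

Now read the reactant slowly. N7 is an amide nitrogen, and it bears three groups: hydrogen H7, the carbonyl carbon C9 and a vinyl carbon. C9 is a formyl carbon, and it bears a doubly bonded oxygen, hydrogen H9 and N7. The two hydrogens that leave therefore stand on neighbouring atoms, with the N7-C9 bond between them.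

The vinyl carbon on N7 carries two further groups. One is a terminal methylene, held by a carbon-carbon double bond. The other is a diazenyl group, a nitrogen-nitrogen double bond with one hydrogen on its outer nitrogen. Both stand next to a reacting atom as drawn, and both appear unchanged on the product side. Every atom in the drawing is neutral, on both sides of the arrow.

Now the bonds. N7-H7 breaks and C9-H9 breaks in the same step, and H7-H9 forms, which releases a hydrogen molecule as one of the two products. At the saddle point, the reacting atoms N7, H7, H9 and C9 form a ring of four atoms. N7-C9 rises to a double bond. The other product is an isocyanate carried on the vinyl carbon: N7 now bears no hydrogen, and C9 bears only its double bonds to N7 and to oxygen.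

On geometries from B3LYP-D3(BJ)/def2-SVP throughout: electronic energies in the gas phase, with barriers from the minimum at the reactant end of the path.

The barrier of this step: 85.0 kcal/mol at B3LYP/def2-SVP; 84.9 kcal/mol at B3LYP-D3(BJ)/def2-SVP; the move, -0.1 kcal/mol.

Over 52 steps of the class, computed alike, that change has a median of -0.4 kcal/mol; its middle eight tenths run from -0.8 kcal/mol to -0.1 kcal/mol: this step lies at the upper edge of that span.

The class's median move, -0.4 kcal/mol, is small: what counts on a next step of this class computed alike is the allowance: the barrier at B3LYP/def2-SVP with the median added came within 0.4 kcal/mol of the barrier at B3LYP-D3(BJ)/def2-SVP in eight of ten or more of these steps.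

For this step too the sum came within the allowance: 84.6 kcal/mol, 0.3 kcal/mol from its barrier at B3LYP-D3(BJ)/def2-SVP; taken as it is, the barrier at B3LYP/def2-SVP misses that at B3LYP-D3(BJ)/def2-SVP by 0.1 kcal/mol; this step is itself among the 52 steps counted.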